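The frontier orbital energies of the two molecules in `[CH:8]#[N+:9][CH2-:4].C[C@@H](Br)[CH:7]=[O:5]>>C[C@@H](Br)[C@@H:7]1[CH:8]=[N:9][CH2:4][O:5]1` are the entry to this case. As drawn, from left to right, this step is a 1,3-dipolar cycloaddition of a nitrile ylide to a carbonyl group. Partner A is `[CH:8]#[N+:9][CH2-:4]`, which bears C4, C8 and N9, and partner B is `C[C@@H](Br)[CH:7]=[O:5]`, which bears O5 and C7. The calculation places the HOMO of partner A at -5.8 eV at B3LYP-D3(BJ)/def2-SVP and the LUMO of partner A at -0.5 eV at B3LYP-D3(BJ)/def2-SVP. For the other molecule it has the HOMO of partner B at -7.4 eV at B3LYP-D3(BJ)/def2-SVP and the LUMO of partner B at -1.7 eV at B3LYP-D3(BJ)/def2-SVP. Which pairing of a filled and an empty orbital offers the narrower gap? The gap from the HOMO of partner A to the LUMO of partner B at B3LYP-D3(BJ)/def2-SVP, 4.1 eV, is smaller than the gap from the HOMO of partner B to the LUMO of partner A at B3LYP-D3(BJ)/def2-SVP, 7.0 eV.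

The drawn structures show what has to happen to the atoms. In partner A, N9 carries a formal positive charge and has C8, the terminal carbon, triply bonded to it. C4, a methylene end with a formal negative charge, stands on its other side. In partner B, the carbonyl group joins C7 to O5, and C7 is attached to a stereocentre bearing a methyl group and bromine. Two bonds form, C8-C7 and C4-O5, while C7-O5 drops to a single bond and C8-N9 drops from a triple to a double bond. The product `C[C@@H](Br)[C@@H]1C=NCO1` is a five-membered ring.

Three questions are open. Do the two new bonds arise on one path without an intermediate? Which of them leads? Which way does charge move?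

The bond orders are of Wiberg's kind, in the IAO basis and the charges are IAO charges, at B3LYP-D3(BJ)/def2-SVP. The path runs in one stage. The saddle point, with a single imaginary frequency of 252i cm-1, has lengths of 2.09 Å for C8-C7 and 2.55 Å for C4-O5 at the transition state. In the product, the same pair stands at C8-C7 at 1.52 Å at the product end of the path and C4-O5 at 1.43 Å. Along the path C8-C7 changes before C4-O5. At the saddle point, the bond order of C8-C7 at the transition state, 0.38, is larger than that of C4-O5, 0.14. In terms of progress, C8-C7 has covered 34% of the way to its product bond order at the transition state, and C4-O5 has covered 13% of the way to its product bond order. The same structure has C7-O5 with a bond order of 1.61 and N9-C4 with a bond order of 1.61. The transition state is early. As for the charge, partner A has given up 0.29 e of charge at the transition state, and partner B has taken up 0.29 e of charge at the transition state.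

What does it cost to bend each partner into this shape? Unless something else is named, an energy here is an electronic energy at ωB97M-V/def2-TZVP on geometries from B3LYP-D3(BJ)/def2-SVP in the gas phase, and a barrier is counted from the separated molecules. For the bending itself, the electronic distortion energy of partner A at B3LYP-D3(BJ)/def2-SVP in the gas phase, 7.7 kcal/mol, is smaller than that of partner B, 9.4 kcal/mol. Set against that cost is an electronic interaction energy of -19.5 kcal/mol between the two distorted partners at the transition state at B3LYP-D3(BJ)/def2-SVP in the gas phase.

How high, then, is the barrier? The calculation arrives at a -1.4 kcal/mol barrier in electronic energy above the separated molecules at ωB97M-V/def2-TZVP//B3LYP-D3(BJ)/def2-SVP in the gas phase. Beside it stands a 2.9 kcal/mol barrier in electronic energy above the complex of the two partners at ωB97M-V/def2-TZVP//B3LYP-D3(BJ)/def2-SVP in the gas phase. Counted from the separated molecules this barrier is negative: the two first bind to a complex 4.3 kcal/mol below them, and the saddle point still lies below where they started. Where does the step end? Its end point is given by a reaction energy in electronic energy between the separate, relaxed molecules of the two sides at ωB97M-V/def2-TZVP//B3LYP-D3(BJ)/def2-SVP in the gas phase that comes to -63.0 kcal/mol.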